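A: The forecaster saw the two drawn structures, the list of bonds that change, the method and the medium. It saw no energy, no geometry and no bond order. The reactant is `C[C:9]1([CH3:5])C[C-:1](O)[NH+:7]=[N:2]1`, a five-membered ring with a formal negative charge on C1, which carries the hydroxyl group, and a formal positive charge on N7. The product is `CC1=NNC(C)(O)C1`, drawn without formal charges.

B: And the change itself?

A: A methyl group moves. C5-C9 breaks and C1-C5 forms, while N2-C9 rises to a double bond and N2-N7 drops to a single bond. C1 and C9 are both bonded to the same ring methylene carbon, so the methyl carbon C5 travels between two ring atoms that have one atom between them.

B: How did the forecaster get from there to a barrier?

A: The forecaster reasoned that the loss of the two formal charges should make the step strongly downhill. It reasoned that C1 would attack the methyl carbon as an internal nucleophile, while C9 would leave as it takes up the double bond to N2. The forecaster argued that the ring would forbid a backside approach, so both partial bonds should lie on the same side of the methyl carbon. Orbital overlap was expected to be poor, and the barrier was expected to be considerable for that reason.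

B: And the look of the transition state?

A: The forecaster thought that the downhill energy should pull the saddle point toward the reactant side. The methyl group was expected to be more attached to C9 than to C1. The forecaster pictured C5-C9 as only somewhat stretched, and it pictured C1-C5 as still long.

B: Then the geometry. Where does C5 start from, and where is it at the saddle point?

A: The optimised reactant has C5-C9 at 1.54 Å at the reactant end of the path. At the top of the path the same bond appears as C5-C9 at 2.16 Å at the transition state. On that distance, the forecast of 1.95 Å for C5-C9 was 0.21 Å too short.

B: And the other side of the methyl carbon?

A: The calculation finds C1-C5 at 2.39 Å, and C1-C5 at 1.52 Å at the product end of the path. The blind forecast of 2.25 Å for C1-C5 at the transition state was 0.14 Å too short, which counts as a hit.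

B: Lengths are one measure. What do the bond orders say about how far the two bonds have come?

A: A convention comes with them: charges are IAO charges and bond orders are Wiberg bond orders in the IAO basis, at B3LYP-D3(BJ)/def2-SVP. By that measure, C5-C9 has made 54% of its change in bond order at the transition state, and C1-C5 has made 31% of its change in bond order. As a mean, the two forming and breaking bonds have made 43% of their change in bond order on average.

B: Is there any pause along the way?

A: In the computed profile the path runs in one stage. The saddle point has a single imaginary frequency of 501i cm-1. As for where it lies between the two ends, the blind forecast that the transition state would be early does not hold: the saddle point is central.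

B: Does the methyl carbon change its charge while it is between the two ring atoms?

A: The analysis assigns a charge of -0.38 e on C5 at the reactant end of the path and a charge of -0.53 e on C5 at the transition state.

B: Now the energies. What are they counted from?

A: For everything that comes now, energies are given in electronic energy at ωB97M-V/def2-TZVP//B3LYP-D3(BJ)/def2-SVP in the gas phase, unless something else is named, and a barrier is counted from the minimum at the reactant end of the path. From end to end the step has a -38.3 kcal/mol reaction energy in electronic energy between the minima at the two ends of the path at ωB97M-V/def2-TZVP//B3LYP-D3(BJ)/def2-SVP in the gas phase.

B: And the height of the climb?

A: The methyl shift has a 40.9 kcal/mol barrier in electronic energy above the minimum at the reactant end of the path at ωB97M-V/def2-TZVP//B3LYP-D3(BJ)/def2-SVP in the gas phase. Against that figure, the blind forecast of 32.0 kcal/mol for the barrier in electronic energy above the minimum at the reactant end of the path at ωB97M-V/def2-TZVP//B3LYP-D3(BJ)/def2-SVP in the gas phase was 8.9 kcal/mol too low.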